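In `CC(C)(c1ccc(F)cc1)[C:1]#[CH:6].C[S:2][OH:9]>>CC(C)(c1ccc(F)cc1)[C:1](=[CH2:6])[S@@:2](C)=[O:9]`, the alkyne carbon C1 is bonded to a quaternary carbon that carries two methyl groups and a para-fluorophenyl ring and has no hydrogen of its own, while the terminal alkyne carbon C6 bears one hydrogen. The step drawn here, read from left to right, is a syn addition of a sulfenic acid to an alkyne over five centres, giving the vinyl sulfoxide. The alkyne is `[CH:6]#[C:1]C(C)(C)c1ccc(F)cc1`, and its two reacting atoms are the sp-hybridised carbons C1 and C6. The sulfenic acid is `C[S:2][OH:9]`: S2 carries a methyl group and a single bond to O9, and O9 carries H9 as its other neighbour. Two bonds form and one breaks. O9-H9 breaks, and H9 goes to the terminal carbon, where C6-H9 forms. At the substituted alkyne carbon, C1-S2 forms, joining sulfur directly to the carbon next to the quaternary centre. C6-C1 is a triple bond in the alkyne and a double bond in the product. The product `[CH2:6]=[C:1]([S@@:2](C)=[O:9])C(C)(C)c1ccc(F)cc1` has a terminal methylene group at C6, and C1 now bears S2 and the quaternary carbon. S2 is bonded to the methyl group, to C1 and to O9, with the sulfur-oxygen bond drawn double, and it is drawn as a stereocentre of defined configuration. Electronic energies in the gas phase, barriers from the separated molecules; both levels on geometries from B3LYP-D3(BJ)/def2-SVP. From B3LYP-D3(BJ)/def2-SVP to B3LYP-D3(BJ)/def2-TZVP this step's barrier goes from 3.8 kcal/mol to 6.2 kcal/mol: by +2.4 kcal/mol. Computed alike, 338 steps of its class show a median move of +1.7 kcal/mol; eight of ten are found in the span from +1.2 kcal/mol to +2.8 kcal/mol: this step lies inside that span. The class's median added to the barrier at B3LYP-D3(BJ)/def2-SVP estimates the barrier at B3LYP-D3(BJ)/def2-TZVP for a next step computed alike, 1.1 kcal/mol being the allowance: eight of ten or more of the counted steps lay inside. This step's own barriers, 3.8 kcal/mol at B3LYP-D3(BJ)/def2-SVP and 6.2 kcal/mol at B3LYP-D3(BJ)/def2-TZVP, differ by 2.4 kcal/mol; counting the median in, the sum is 5.5 kcal/mol, the distance 0.7 kcal/mol: within the allowance. This step belongs to the 338 steps counted.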